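Student: What barrier does the step `c1coc(-c2c[cH:8][cH:2][cH:1][c:10]2[O:3][CH2:9][CH:6]=[CH2:7])n1>>C1=C(c2ncco2)[C:10](=[O:3])[C@@H:1]([CH2:7][CH:6]=[CH2:9])[CH:2]=[CH:8]1` have, and how much does that number depend on the level of theory?

Tutor: Start with the bonds: C1-C7 has to form and O3-C9 has to break. Read the left side of the drawing. O3 joins the ring carbon C10 to the allyl chain C9, C6, C7, and C1 is the ring carbon beside C10 that carries a hydrogen. The other neighbour of C10 carries the five-membered ring with oxygen and nitrogen, which stays as it is. On the right side, the chain end C7 sits on C1, and C1 keeps its hydrogen. C10-O3 rises to a double bond, C9-C6 rises to a double bond, C6-C7 drops to a single bond and C1-C10 drops to a single bond. In the six-membered ring, C1-C2 drops to a single bond and C2-C8 rises to a double bond.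

The step drawn here, read from left to right, is a Claisen-type [3,3]-sigmatropic rearrangement of an allyl vinyl or allyl aryl ether, sulfide or amine.

The saddle point and the minima on both sides were optimised at B3LYP-D3(BJ)/def2-SVP, and each other level is a single point on those structures. At the saddle point, six of the labelled atoms form a ring, in a boat shape. How high is the barrier at the level of the geometry? What do the other two levels give? By how much does each differ from the geometry's own level?

Energies are given in electronic energy at B3LYP-D3(BJ)/def2-SVP in the gas phase and a barrier is counted from the reactant at its lowest located minimum, unless something else is named. The step has a 37.2 kcal/mol barrier at B3LYP-D3(BJ)/def2-SVP in the gas phase, in electronic energy, above the reactant at its lowest located minimum. A single point at the next level gives a 45.8 kcal/mol barrier at M06-2X/def2-TZVP//B3LYP-D3(BJ)/def2-SVP in the gas phase, in electronic energy, above the reactant at its lowest located minimum. The single point at the remaining level gives a 45.7 kcal/mol barrier at ωB97X-D/def2-SVP//B3LYP-D3(BJ)/def2-SVP in the gas phase, in electronic energy, above the reactant at its lowest located minimum.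

Now the two ends of the step. The starting figure for them is a reaction energy of 11.3 kcal/mol at B3LYP-D3(BJ)/def2-SVP in the gas phase, in electronic energy, between the reactant and the product, each at its lowest located minimum. The next single point gives a reaction energy of 12.9 kcal/mol at M06-2X/def2-TZVP//B3LYP-D3(BJ)/def2-SVP in the gas phase, in electronic energy, between the reactant and the product, each at its lowest located minimum. The remaining one gives a reaction energy of 10.0 kcal/mol at ωB97X-D/def2-SVP//B3LYP-D3(BJ)/def2-SVP in the gas phase, in electronic energy, between the reactant and the product, each at its lowest located minimum.

Back to the saddle point, and to the gap between each single point and the geometry's own level, in the same order. With B3LYP-D3(BJ)/def2-SVP as the reference, M06-2X/def2-TZVP//B3LYP-D3(BJ)/def2-SVP gives a barrier, counted from the reactant at its lowest located minimum, that is 8.6 kcal/mol higher, in electronic energy in the gas phase. For the remaining level, with B3LYP-D3(BJ)/def2-SVP as the reference, ωB97X-D/def2-SVP//B3LYP-D3(BJ)/def2-SVP gives a barrier, counted from the reactant at its lowest located minimum, that is 8.5 kcal/mol higher, in electronic energy in the gas phase.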